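Start with what is drawn. The first partner, `NC1C[NH:3][C:2]1(N)[OH:1]`, is a four-membered ring holding one nitrogen, N3. Next to N3 in the ring sits C2, a carbon that carries both an amino group and the hydroxyl group made of O1 and H1. The ring carbon on the other side of C2 bears a second amino group. The second partner, `[CH2:5]=[N:7]C`, is a small imine: a methylene carbon C5 doubly bonded to N7, which carries a methyl group. The product, `CN(C)NCC(N)C(N)=O`, is an open chain.

Comparing the two sides of the equation gives the bookkeeping. C5-H1 forms and N7-N3 forms. O1-H1 breaks and N3-C2 breaks, which opens the ring. C2-O1 rises to a double bond and C5-N7 drops to a single bond. The atoms O1, C2, N3, N7, C5 and H1 make up a ring of six at the transition state.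

What would one expect from these structures alone? The forecaster pictured electrons moving round a closed loop, and it expected a single continuous descent to the open amide. The forecaster reasoned that opening the small ring and making an amide carbonyl should help the reaction. It thought that the amino group on C2 would support the growing carbonyl. The forecaster judged that a weak nitrogen-nitrogen bond and the delivery of a hydroxyl hydrogen to carbon should count against it, and that the climb should therefore cost more than a simple proton transfer. On timing, the forecaster reasoned that the hydrogen would be the lightest mover, so that H1 should reach C5 while the ring bond has yet to lengthen. It thought that the ring bond would let go only once carbonyl character has built up on C2. The saddle point was expected near the middle of the path.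

Now the calculation. Two conventions come in here: barriers are counted from the complex of the two partners; unless something else is named they are given in electronic energy, in the gas phase, at B3LYP-D3(BJ)/def2-SVP, and bond orders are Wiberg bond orders in the IAO basis and charges are IAO charges.

Look at the hydroxyl hydrogen and the gap between the two nitrogens at the reactant end: at 1% of the stretch of the path in which the bonds change the electronic energy at B3LYP-D3(BJ)/def2-SVP in the gas phase is 44.2 kcal/mol above the complex of the two partners, with C5-H1 at 1.89 Å (bond order 0.06), N7-N3 at 2.06 Å (0.15), O1-H1 at 0.97 Å (0.79), N3-C2 at 1.51 Å (0.90).

The top of the path is the next thing to locate, and the transition state comes at 24% of the stretch of the path in which the bonds change. The height there is a barrier in electronic energy above the complex of the two partners at B3LYP-D3(BJ)/def2-SVP in the gas phase that comes to 70.0 kcal/mol. A second method on the same geometry returns a barrier in electronic energy above the complex of the two partners at ωB97M-V/def2-TZVP//B3LYP-D3(BJ)/def2-SVP in the gas phase that comes to 76.1 kcal/mol. As for the size of the climb, the blind forecast of 34.0 kcal/mol for the barrier in electronic energy above the complex of the two partners at B3LYP-D3(BJ)/def2-SVP in the gas phase was 36.0 kcal/mol too low.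

How do the two bonds to H1 behave relative to each other? In the computed path, along the path C5-H1 and O1-H1 change together. The ring bond is a separate matter: the blind forecast that C5-H1 would change before N3-C2 along the path holds: along the path N3-C2 lags behind C5-H1. The forecast that the transition state would be central holds: judged by how far the bond changes have come, the transition state is central. Regarding the overall course, the forecast that the path would run in one stage holds: along the path the bonds change in one stage.

What remains is the product end, where the ring bond and the new nitrogen-nitrogen link are the places to look: at 97% of the stretch of the path in which the bonds change the electronic energy at B3LYP-D3(BJ)/def2-SVP in the gas phase is 17.2 kcal/mol above the complex of the two partners, with C5-H1 at 1.09 Å (bond order 0.93), N7-N3 at 1.43 Å (0.99), O1-H1 at 2.09 Å (0.02), N3-C2 at 2.13 Å (0.15).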